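Let us put on the board what the forecaster could see, and what not. It could see the two drawn structures, the list of bonds that change, and the level and medium of the calculation; it saw no number. The reactant is `C[C:1](=O)[C:6](C)(C)/[C:5](O)=[CH:8]\C` and the product is `C[C:1](=O)[C@H:8](C)[C:5](O)=[C:6](C)C`. In the reactant the acetyl carbon C1 is bonded to C6, which also carries two methyl groups. C6 is bonded to C5, the carbon with the hydroxyl group, and C5 is double-bonded to C8. In the product C1 is bonded to C8, and the double bond stands between C5 and C6. So C1-C8 forms and C6-C1 breaks. C6-C5 rises to a double bond, and C5-C8 drops to a single bond. The four reacting atoms, C1, C6, C5 and C8, make a ring of four at the transition state.

Now the reasoning from the structures alone. The forecaster reasoned that the breaking bond and the forming bond are of the same kind, and it reasoned that the thermodynamic drive would be small. It therefore expected two partial bonds of roughly equal length, with the breaking one expected to be a little the shorter. On the same grounds the transition state should sit centrally between the two sides. For the barrier, the forecaster argued that the four-membered arrangement would give poor orbital overlap, which should cost energy. The forecaster thought that the hydroxyl group on C5 would push electron density toward C8, so that C8 could capture C1 the way an enol adds to a ketone. It also expected that freeing the quaternary C6 of its acetyl group would bring the barrier down somewhat.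

We turn to the calculation, geometry before energy. The saddle point shows C1-C8 at 2.04 Å and C6-C1 at 2.01 Å at the transition state. For what comes next we need a convention: charges are IAO charges and bond orders are Wiberg bond orders in the IAO basis, at B3LYP-D3(BJ)/def2-SVP on the data set's geometries. The two partial bonds to the acetyl carbon show a bond order of 0.44 for C1-C8 at the transition state and a bond order of 0.45 for C6-C1. The two bonds at C5 show a bond order of 1.20 for C6-C5 and a bond order of 1.22 for C5-C8. On how much of each change is there: C1-C8 stands at 45% of its change in bond order, and C6-C1 stands at 52% of its change in bond order. The calculation also says that on average the two forming and breaking bonds stand at 49% of their change in bond order. The charges it gives are 0.35 e on C1, -0.09 e on C6 and -0.24 e on C8.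

Now the energies, and for these: the level is B3LYP-D3/TZVP in the gas phase and the energies are given in electronic energy, unless something else is named; a barrier is counted from the reactant as the data set optimised it on its own. The RGD1 data set reports no path followed from this saddle point at a DFT level; it assigned the saddle point to this reaction with a trained classifier; the energies, at B3LYP-D3/TZVP, are the set's own, and the bond orders and charges are ours, at B3LYP-D3(BJ)/def2-SVP on the set's geometries. For the forward direction the calculation gives a 53.1 kcal/mol barrier in electronic energy at B3LYP-D3/TZVP in the gas phase (above the reactant as the data set optimised it on its own). Between the two sides it gives a reaction energy in electronic energy at B3LYP-D3/TZVP in the gas phase (between the molecules of the two sides, each as the data set optimised it on its own) that comes to -5.9 kcal/mol. For the way back it gives a reverse barrier of 59.0 kcal/mol in electronic energy at B3LYP-D3/TZVP in the gas phase (above the product as the data set optimised it on its own).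

We go down the board item by item. On the forming bond: the blind forecast of 2.15 Å for C1-C8 at the transition state was 0.11 Å too long, which counts as a hit. On the breaking bond: the forecast of 2.10 Å for C6-C1 was 0.09 Å too long, which counts as a hit. On where the saddle point stands between the two sides: the blind forecast that the transition state would be central holds: the transition state is central. On the barrier: the blind forecast of 33.0 kcal/mol for the barrier in electronic energy at B3LYP-D3/TZVP in the gas phase (above the reactant as the data set optimised it on its own) was 20.1 kcal/mol too low.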